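Bonds to track in `O=C(C(F)(F)F)[C:5]#[N+:2][S-:7].C[C:3](c1c(F)c(F)c(F)c(F)c1F)=[O:6]>>C[C@@:3]1(c2c(F)c(F)c(F)c(F)c2F)[C:5](C(=O)C(F)(F)F)=[N:2][S:7][O:6]1`: C5-C3 and S7-O6 form, C5-N2 goes from triple to double as drawn, and C3-O6 drops to a single bond. As drawn, from left to right, this step is a 1,3-dipolar cycloaddition of a nitrile sulfide to a carbonyl group. This way round is one of two ways in which these two partners could add; calculation alone does not settle which way such partners take in an experiment. Now the partners, one at a time. The nitrile sulfide is `O=C([C:5]#[N+:2][S-:7])C(F)(F)F`. Its reacting chain runs C5, N2, S7, with a formal plus charge on N2 and a formal minus charge on S7. Besides N2, C5 carries one substituent: a ketone carbonyl carbon whose other substituent is a trifluoromethyl group. Don't mix that carbonyl up with the reacting one, which belongs to the other partner, the methyl ketone `C[C:3](=[O:6])c1c(F)c(F)c(F)c(F)c1F`. There, C3 bears the methyl group and a phenyl ring with fluorine on all five free ring positions, and O6 is the carbonyl oxygen, bonded to C3 alone. In the product `C[C@:3]1(c2c(F)c(F)c(F)c(F)c2F)[O:6][S:7][N:2]=[C:5]1C(=O)C(F)(F)F` the atoms C3, C5, N2, S7 and O6 make up a five-membered ring. Both formal charges are gone, and S7 has single bonds to N2 and O6. C3 has four different substituents: the methyl group, the fluorinated aryl ring, O6 and C5. The drawing gives one configuration at this stereocentre. C5 is a ring carbon, with the ketone group attached outside the ring. The zero of every barrier is the separated molecules; barriers are told in electronic energy, at B3LYP-D3(BJ)/def2-SVP; a solvent model enters by single points alone, on the geometries optimised in the gas phase. This step's barrier stands at 12.0 kcal/mol in the gas phase and at 14.4 kcal/mol in a conductor-like polarizable continuum model of acetonitrile; the shift with the change of medium is +2.4 kcal/mol. Taking the 52 counted steps of the class together, the shifts centre on a median of +3.8 kcal/mol, with eight of ten inside +2.1 kcal/mol to +5.3 kcal/mol; this step does not belong to those counted and lies within that span; most steps that come with a remark of their own, like the one given above, were kept out of such counts. When a further step of the class is taken up, add 3.8 kcal/mol to its barrier in the gas phase to estimate the one in the conductor-like model of acetonitrile, in most cases within 1.7 kcal/mol, the farthest that the span runs from its median; the margin tells how well the one medium's barrier can stand in for the other's, nothing on the continuum model's accuracy. For the step at hand, 12.0 kcal/mol plus 3.8 kcal/mol gives 15.8 kcal/mol; in the conductor-like model of acetonitrile the calculation finds 14.4 kcal/mol; the two lie 1.4 kcal/mol apart, inside the margin; had nothing been added, 2.4 kcal/mol would lie between the two.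

How often such an estimate holds was counted on some computed cases of the class; for further cases it may hold less often.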